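`C=C[N:5]=[N+:2]=[N-:7].C1COC(C[C:4]#[CH:8])O1>>C=C[n:5]1[n:2][n:7][c:4](CC2OCCO2)[cH:8]1`

`C=C[N:5]=[N+:2]=[N-:7].CC(=O)OCC[C:4]#[CH:8]>>C=C[n:5]1[n:2][n:7][c:4](CCOC(C)=O)[cH:8]1`

Taken from left to right as drawn, each of the two reactions is a 1,3-dipolar cycloaddition of an azide to an alkyne.

The 1,3-dioxolan-2-yl member and the acetoxymethyl member start from the same azide, with a vinyl group on N5 and the chain N5, N2, N7. Each pairs it with a terminal alkyne: C4 triple-bonded to C8, hydrogen on C8. The right-hand side of each is one molecule, built on a five-membered ring of N5, N2, N7, C4 and C8. Two bonds are new there, N5-C8 and N7-C4, and they close the ring. Nothing drawn between the labelled atoms breaks outright: C8-C4, a triple bond on the left-hand side, is a ring bond on the right-hand side, and the formal charges on N2 and N7 are gone.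

Now the one group that changes. C4 carries a methylene carbon in both members, and the group hangs on that carbon. In the 1,3-dioxolan-2-yl member it is a five-membered ring with two oxygens, attached through the carbon between them. In the acetoxymethyl member it is a methylene carbon bearing an acetate oxygen. So the group is on no reacting atom and next to none: one methylene carbon separates it from C4, on the left-hand side and on the right-hand side alike.

Which member has the lower, that is the more negative, reaction energy is said only for differences above 1.0 kcal/mol; the same structures, those optimised at B3LYP-D3(BJ)/def2-SVP, are used at both levels; a reaction energy is, for both members, the difference between the separate, relaxed molecules of the two sides, left-hand side subtracted from right-hand side; neither the kind of energy nor the medium changes: each number is an electronic reaction energy in the gas phase.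

The reaction energies at B3LYP/def2-SVP are -68.7 kcal/mol (the 1,3-dioxolan-2-yl member) and -66.0 kcal/mol (the acetoxymethyl member), so that the 1,3-dioxolan-2-yl member lies 2.7 kcal/mol lower.

At B3LYP-D3(BJ)/def2-SVP the 1,3-dioxolan-2-yl member shows a reaction energy of -73.3 kcal/mol, the acetoxymethyl member one of -73.3 kcal/mol, one and the same value to the tenth: no lower member is named.

On paper, the acetoxymethyl member's reaction forwards and the 1,3-dioxolan-2-yl member's backwards add up to an exchange, whose energy is the acetoxymethyl member's reaction energy less the 1,3-dioxolan-2-yl member's.

Between B3LYP/def2-SVP and B3LYP-D3(BJ)/def2-SVP the shifts in reaction energy are -4.6 kcal/mol for the 1,3-dioxolan-2-yl member, -7.3 kcal/mol for the acetoxymethyl member; the difference reads +2.7 kcal/mol at B3LYP/def2-SVP and 0.0 kcal/mol at B3LYP-D3(BJ)/def2-SVP and so changes by 2.7 kcal/mol.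

For 697 counted pairs from 504 reactions of the class, signs aside, the median is 6.4 kcal/mol for a reaction energy's shift and 0.5 kcal/mol for a difference's change, and 1.0 kcal/mol bounds the change in eight pairs out of ten; a lower member can be named at B3LYP/def2-SVP in 446 pairs: at B3LYP-D3(BJ)/def2-SVP the same member is lower in 388, the other in 4, and the call is too close in 54; the pairs counted for the class include this pair.

If a further pair from the class is to be judged, take the difference as it stands at B3LYP/def2-SVP and use that value at B3LYP-D3(BJ)/def2-SVP: eight pairs out of ten stay within 1.0 kcal/mol; the lower member stays the lower in 388 of 446 pairs that can be ranked; single reaction energies are shifted at least twice as much, 6.4 kcal/mol against 0.5 kcal/mol in the median; what is measured is the change of level, not the error of either level.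

Carried over unchanged, this pair's difference would be off by 2.7 kcal/mol, outside the 1.0 kcal/mol allowed; the 1,3-dioxolan-2-yl member lies lower at B3LYP/def2-SVP, while at B3LYP-D3(BJ)/def2-SVP no lower member can be named.

How often such an estimate holds was counted on some computed cases of the class; for further cases it may hold less often.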